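Student: How far does the barrier of this step depend on the kind of calculation behind it, and what should I allow for on a next step like it?

Tutor: Begin with what sits at the reacting atoms in `[H]/N=[C:5](/C/[CH:2]=[C:9](\C)O)[NH:6]O>>[H]/N=[C:5]1/C[CH:2]1[C:9](C)(O)[NH:6]O`. C5 is an amidine carbon: it carries the imine group, the nitrogen N6 and a methylene carbon, and that methylene links it to C2. C2 bears one hydrogen and is double-bonded to C9, which carries a methyl group and a hydroxyl group, so C2 and C9 form the enol part. N6 bears one hydrogen and a hydroxyl group. A class here gathers steps in which the same bonds change; in this step a carbon-carbon bond forms, a carbon-nitrogen bond forms, a carbon-nitrogen bond breaks and a carbon-carbon double bond becomes a single bond; its fellow members are steps that start from one molecule, from two public data sets, recomputed here. Membership goes by the changing bonds and by which of them share an atom, not by what else the molecule bears; the largest member has 10 non-hydrogen atoms.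

Now the step itself, in which one molecule rearranges. N6-C5 breaks, so the hydroxyamino group is lost from C5. N6-C9 forms, and C5-C2 forms across the methylene carbon. C9-C2 drops to a single bond. At the saddle point the reacting atoms C5, C2, C9 and N6 form a ring of four atoms. New in the product is a three-membered carbon ring of C5, C2 and the methylene carbon. C5 now bears the imine group and two ring bonds, and C2 bears its hydrogen and C9. C9 is a saturated carbon outside the ring, with methyl, hydroxyl and N6 on it.

Both barriers are electronic energies in the gas phase, counted from the minimum at the reactant end of the path, on geometries from B3LYP-D3(BJ)/def2-SVP. -1.0 kcal/mol: by so much this step's barrier moves from B3LYP-D3(BJ)/def2-SVP, 70.3 kcal/mol, to ωB97M-V/def2-TZVP, 69.3 kcal/mol. That move has a median of -1.7 kcal/mol in its class (182 steps computed alike) and runs from -3.8 kcal/mol to +2.4 kcal/mol in eight of ten: this step lies inside that span. The class's median move, -1.7 kcal/mol, is smaller than the allowance, so it is the allowance that counts; for a next step of this class computed alike, add the class's median to its barrier at B3LYP-D3(BJ)/def2-SVP and allow 4.1 kcal/mol either way for the barrier at ωB97M-V/def2-TZVP: the sum lay that near in eight of ten or more of the steps counted. Left as it stands, this step's 70.3 kcal/mol at B3LYP-D3(BJ)/def2-SVP lies 1.0 kcal/mol from its barrier at ωB97M-V/def2-TZVP; with the median added the sum reads 68.6 kcal/mol and misses by 0.7 kcal/mol: within the allowance. The 182 steps counted include this step.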